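`CC(=O)O[C:4]([CH:5]=[CH2:8])=[CH2:2].N#C[C:7]#[C:9]C#N`

C8-C7 and C2-C9 are the two bonds to be made in `CC(=O)O[C:4]([CH:5]=[CH2:8])=[CH2:2].N#C[C:7]#[C:9]C#N>>CC(=O)O[C:4]1=[CH:5][CH2:8][C:7](C#N)=[C:9](C#N)[CH2:2]1`, and the drawn structures show no bond broken outright. As drawn, from left to right, this step is a Diels-Alder reaction with an alkyne as the dienophile.

The diene `[CH2:8]=[CH:5][C:4](=[CH2:2])OC(C)=O` is a chain of four carbons, C2, C4, C5 and C8, with the double bonds C4-C2 and C8-C5 joined through the single bond C5-C4. C2 and C8 are its two methylene ends, the atoms that take up the new bonds. C5 bears one hydrogen; C4 bears no hydrogen and carries an acetoxy group, attached through its oxygen. The alkyne `N#C[C:7]#[C:9]C#N` has the triple bond C7-C9 between two carbons that bear no hydrogen, and each of them carries one cyano group, so its two ends are alike as drawn. C8 joins C7 and C2 joins C9. In the same step C8-C5 drops to a single bond, C4-C2 drops to a single bond, C5-C4 rises to a double bond, and C7-C9 passes from a triple bond to a double bond. The acetoxy group and the two cyano groups take no part in these changes as drawn: all their own bonds stand on both sides of the arrow. At the saddle point the reacting atoms C2, C4, C5, C8, C7 and C9 form a ring of six atoms. The product `CC(=O)O[C:4]1=[CH:5][CH2:8][C:7](C#N)=[C:9](C#N)[CH2:2]1` has one new six-membered carbon ring with two double bonds, C5-C4 and C7-C9, and methylene groups at C8 and C2 between them; the acetoxy group now stands on a ring double bond at C4, and C7 and C9 bear their cyano groups on the other.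

Electronic energies in the gas phase, barriers from the separated molecules; both levels on geometries from B3LYP-D3(BJ)/def2-SVP. This step's barrier is 14.8 kcal/mol at M06-2X/def2-TZVP and 14.3 kcal/mol at ωB97M-V/def2-TZVP: it moves by -0.5 kcal/mol. The 78 steps of its class computed alike show +0.1 kcal/mol in the median for that change, eight of ten between -0.5 kcal/mol and +0.7 kcal/mol: this step lies at the lower edge of that span. A small median move, +0.1 kcal/mol: what counts on a next step of this class computed alike is the allowance, 0.6 kcal/mol around the barrier at M06-2X/def2-TZVP with the median added: it held in eight of ten or more of these steps. For this step too the sum came within the allowance: 14.9 kcal/mol, 0.6 kcal/mol from its barrier at ωB97M-V/def2-TZVP; with nothing added the two barriers lie 0.5 kcal/mol apart; this step is one of the 78 steps counted.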